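As drawn, the reactant `N[C:5](C/[CH:2]=[CH:8]\N)=[O:9]` is an open chain. C5 is a carbonyl carbon that carries an amino group and the double-bonded oxygen O9. A single methylene group joins C5 to C2. C2 is one end of a carbon-carbon double bond, and its other end, C8, carries the second amino group. In the product `N[C@@:5]12C[C@@H:2]1[C@H:8](N)[O:9]2` two new bonds appear: C5-C2 forms and C8-O9 forms. C8-C2 drops to a single bond, and C5-O9 drops to a single bond. C5, the methylene carbon and C2 then make a three-membered ring, while C5, C2, C8 and O9 make a four-membered ring that shares the C5-C2 edge with it. The four reacting atoms also make up the ring of the transition state.

From these structures the forecaster reasoned that a four-centre addition of a carbonyl group to an alkene should not make both bonds evenly. It thought that the amino group on C8 would push electron density onto C2, and that C2 would therefore attack the carbonyl carbon. The forecaster expected O9 to close onto C8 only once charge had built up on those two atoms. It therefore guessed that the carbon-carbon bond would change before the carbon-oxygen bond, and that the path would run in two stages through a single transition state. The forecaster judged that the fused small rings and the lost conjugation of both functional groups should place the product high above the reactant, and that the transition state should therefore be late. The same arguments, it reasoned, should make the climb costly, and it committed itself to a figure.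

Two conventions are needed for the path. On energies, unless something else is named, an energy here is an electronic energy at B3LYP-D3(BJ)/def2-SVP in the gas phase, and a barrier is counted from the minimum at the reactant end of the path. On bonding, by bond order is meant the Wiberg bond order in the IAO basis.

What to look at on the way up is the separation of the two atom pairs that are to be joined. The calculation gives a point there: at 25% of the stretch of the path in which the bonds change the electronic energy at B3LYP-D3(BJ)/def2-SVP in the gas phase is 61.4 kcal/mol above the minimum at the reactant end of the path, with C5-C2 at 2.22 Å (bond order 0.07), C8-O9 at 1.91 Å (0.25).

The top of the profile comes next. The calculation gives a barrier of 72.8 kcal/mol in electronic energy above the minimum at the reactant end of the path at B3LYP-D3(BJ)/def2-SVP in the gas phase. On the same geometries it gives a barrier of 70.9 kcal/mol in electronic energy above the minimum at the reactant end of the path at ωB97M-V/def2-TZVP//B3LYP-D3(BJ)/def2-SVP in the gas phase. On the height, the blind forecast of 48.0 kcal/mol for the barrier in electronic energy above the minimum at the reactant end of the path at B3LYP-D3(BJ)/def2-SVP in the gas phase came out 24.8 kcal/mol too low.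

Where does this summit lie among the bond changes? By the calculation, the transition state lies at 51% of the stretch of the path in which the bonds change. On its position, the blind forecast that the transition state would be late does not hold: judged by how far the bond changes have come, the transition state is central.

The relative progress of the two new bonds is the next question. By the calculation, C8-O9 is further along than C5-C2 at the transition state. The midpoints of the two changes are also available: C8-O9 is half changed at 38% of the stretch of the path in which the bonds change, and C5-C2 is half changed at 58% of that stretch. On the sequence, the blind forecast that C5-C2 would change before C8-O9 along the path has the numbers leaning against it: they put C8-O9 ahead, though not by enough on every measure for a firm call.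

Beyond the summit the same two contacts remain the thing to watch, now near the product end of the stretch. The calculation gives this: at 98% of the stretch of the path in which the bonds change the electronic energy at B3LYP-D3(BJ)/def2-SVP in the gas phase is 59.4 kcal/mol above the minimum at the reactant end of the path, with C5-C2 at 1.66 Å (bond order 0.79), C8-O9 at 1.47 Å (0.85).

There remains the form of the path as a whole: the blind forecast that the path would run in two stages does not hold: the path runs in one stage.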